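`N#CC[C:8](CC#N)=[O+:5][O-:1].C[OH:7]`

Two cyanomethyl groups sit on C8, the carbon of the carbonyl oxide, and a methyl group sits on O7, the oxygen of methanol, in the reaction as drawn: `N#CC[C:8](CC#N)=[O+:5][O-:1].C[OH:7]>>C[O:7][C:8](CC#N)(CC#N)[O:5][OH:1]`. As drawn, from left to right, this step is an addition of the O-H bond of a single water or alcohol molecule across a carbonyl oxide, computed in the gas phase.

The left side holds two molecules. One is the carbonyl oxide, a chain of C8, O5 and O1 with a double bond between C8 and O5, a formal positive charge on O5 and a formal negative charge on O1; the molecule as a whole is neutral. Each of its cyano groups stands one methylene group away from C8, and the two arms are identical. The other molecule is methanol, whose O7 carries the hydrogen H7. The right side holds one molecule, a hydroperoxide that also bears a methoxy group, and it carries no formal charges. Two bonds form in the drawing. C8-O7 is the new bond between the methanol oxygen and the carbon, and O1-H7 is the new bond that caps the end of the chain. One bond breaks: O7-H7 is lost. C8-O5 drops to a single bond. On the right, C8 has four single bonds, and its two cyanomethyl arms are identical, so C8 is no stereocentre.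

Throughout this class two molecules become one; the two reaction energies told here are taken between the separate, relaxed molecules of the two sides, as the product side's energy less the reactant side's; the geometries, the harmonic frequencies and the energies all come from one level, B3LYP-D3(BJ)/def2-SVP in the gas phase; free energies are for ideal gases at 298.15 K, each species at 1 atm. A correction of +15.7 kcal/mol leads from this step's reaction energy of -52.3 kcal/mol in electronic energy to -36.6 kcal/mol in free energy. +13.0 kcal/mol is the entropy term by itself: two freely moving molecules have become one, which trades translation and rotation for vibration; the rest of the correction, +2.7 kcal/mol, is zero-point energy and thermal enthalpy. Over 22,021 computed steps of every class in which two molecules become one (up to 28 non-hydrogen atoms), +18.1 kcal/mol is the median correction, and from +16.1 kcal/mol to +19.7 kcal/mol lie four in five; for a step whose class is not counted, that gives: electronic reaction energy plus 18.1 kcal/mol, margin 2.0 kcal/mol. The margin is too narrow for some kinds of joining, though, whose correction is only about 15 kcal/mol. Narrowed to this class (95 counted steps) the median correction is +15.4 kcal/mol and four in five fall between +13.6 kcal/mol and +16.6 kcal/mol; the step told here stands inside that range. On a further step of the class the estimate of the reaction energy in free energy is its electronic reaction energy plus 15.4 kcal/mol, give or take 1.8 kcal/mol, as far as that range reaches from the median; the margins told here describe the correction's spread, not the reaction energy's accuracy. On this step the coarser rule gives -34.2 kcal/mol against -36.6 kcal/mol computed: 2.4 kcal/mol apart, outside the coarser rule's margin of 2.0 kcal/mol. The class's rule yields -52.3 kcal/mol plus 15.4 kcal/mol, that is -36.9 kcal/mol, and leaves 0.3 kcal/mol to the computed -36.6 kcal/mol: inside the class's margin of 1.8 kcal/mol; on this step the class's rule is the closer of the two.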